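`COC[N:1]=[N+:9]=[N-:7].COC(=O)OC[C:8]#[CH:6]`

Which bonds have to be made between N1, C6, N7 and C8 in `COC[N:1]=[N+:9]=[N-:7].COC(=O)OC[C:8]#[CH:6]>>COC[n:1]1[n:9][n:7][c:8](COC(=O)OC)[cH:6]1`?

As drawn, from left to right, this step is a 1,3-dipolar cycloaddition of an azide to an alkyne.

Two bonds form, N1-C6 and N7-C8. The product side has lost none of the bonds drawn on the left.

What are the two molecules on the left? The azide is methoxymethyl azide: a methyl group on oxygen, that oxygen on a methylene carbon, and that carbon on N1 of the chain N1, N9, N7. N9 carries a formal positive charge and N7 a formal negative charge. The alkyne is a methyl carbonate. Its triple bond C6-C8 has a hydrogen on C6. On C8 stands a methylene group, joined through oxygen to a carbonyl carbon, whose further oxygen carries a methyl group.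

What stands on the right? One neutral molecule, a triazole. Its five-membered ring runs N1, N9, N7, C8, C6 and holds both new bonds. The formal charges of the azide are gone from the drawing.

Where do the groups stand on that ring? N9 and N7 are bare ring nitrogens. C6, with its hydrogen, lies between N1, which bears the methoxymethyl group, and C8, which bears the carbonate side chain.

A reaction energy is the difference between the separate, relaxed molecules of the two sides; only the level of the energy changes: the geometries are those of B3LYP-D3(BJ)/def2-SVP; all energies are electronic energies in the gas phase.

This step's reaction energy reads -72.9 kcal/mol at B3LYP/def2-SVP and -79.0 kcal/mol at B3LYP-D3(BJ)/def2-SVP; that is a shift of -6.1 kcal/mol.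

Over 427 counted steps of this class, the median shift is -6.7 kcal/mol, with eight of ten between -8.2 kcal/mol and -5.3 kcal/mol; this step is among those counted and lies inside that span.

For a further step of this class, its reaction energy at B3LYP/def2-SVP less 6.7 kcal/mol stands for the one at B3LYP-D3(BJ)/def2-SVP, allowing 1.5 kcal/mol (how far the span above reaches from its median); that margin is on the change of level alone.

Worked on this step, -72.9 kcal/mol less 6.7 kcal/mol makes -79.6 kcal/mol; at B3LYP-D3(BJ)/def2-SVP the calculation gives -79.0 kcal/mol; the difference, 0.6 kcal/mol, is inside the margin.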